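Bonds to sort out in `[OH+]=[C:7]([CH:2]=[CH2:8])[C:6](c1ccco1)=[CH2:4]>>O[C:7]1=[C:6](c2ccco2)[CH2:4][CH2:8][CH+:2]1`: C8-C4 forms, and it is the one new bond. C8-C2 drops to a single bond. C6-C4 drops to a single bond as well, as does the bond from C7 to its oxygen, while C6-C7 rises to a double bond. No bond breaks outright.

Reading the left side: C7 carries the protonated oxygen with its formal positive charge, and two alkene arms hang on C7. C2 and C8 make up one arm, a plain vinyl group. C6 and C4 make up the other, with the furan ring on C6. C8 and C4 are the two methylene ends, and these are the atoms that have to meet. The right side has a five-membered carbon ring, running C7, C6, C4, C8, C2 and back to C7. The hydroxyl group stands on C7, the furan ring stays on C6, and the formal positive charge now stands on C2.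

The step drawn here, read from left to right, is a Nazarov cyclisation.

The geometries come from B3LYP-D3(BJ)/def2-SVP: the saddle point and the minima on both sides were optimised there, and every other level here is a single-point energy on those geometries. What is open? How high is the barrier to joining C8 and C4, what does the reaction energy come to, and what does each further level give on these structures?

Barriers are counted from the reactant at its lowest located minimum; unless something else is named they are given in electronic energy, in the gas phase, at B3LYP-D3(BJ)/def2-SVP.

For this step the calculation gives a 14.9 kcal/mol barrier in electronic energy above the reactant at its lowest located minimum at B3LYP-D3(BJ)/def2-SVP in the gas phase. Between the two sides it finds a reaction energy of -24.5 kcal/mol in electronic energy between the separate, relaxed molecules of the two sides at B3LYP-D3(BJ)/def2-SVP in the gas phase.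

Next, take the dispersion term away and keep the basis set. The barrier now comes out as a 15.7 kcal/mol barrier in electronic energy above the reactant at its lowest located minimum at B3LYP/def2-SVP//B3LYP-D3(BJ)/def2-SVP in the gas phase. For the two sides, the same single point has a reaction energy of -24.5 kcal/mol in electronic energy between the separate, relaxed molecules of the two sides at B3LYP/def2-SVP//B3LYP-D3(BJ)/def2-SVP in the gas phase. As for the dispersion term itself, at B3LYP-D3(BJ)/def2-SVP, in electronic energy, the D3(BJ) dispersion term moves the barrier, counted from the reactant at its lowest located minimum, by 0.8 kcal/mol, which counts as about the same.

Two further single points remain, on the same structures. The first of them has a 15.0 kcal/mol barrier in electronic energy above the reactant at its lowest located minimum at M06-2X/def2-TZVP//B3LYP-D3(BJ)/def2-SVP in the gas phase. Its figure for the two sides is a reaction energy of -25.8 kcal/mol in electronic energy between the separate, relaxed molecules of the two sides at M06-2X/def2-TZVP//B3LYP-D3(BJ)/def2-SVP in the gas phase. As for the shift, in electronic energy in the gas phase, the change from B3LYP-D3(BJ)/def2-SVP to M06-2X/def2-TZVP//B3LYP-D3(BJ)/def2-SVP moves the barrier, counted from the reactant at its lowest located minimum, by 0.1 kcal/mol, which counts as about the same.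

The second has a 15.0 kcal/mol barrier in electronic energy above the reactant at its lowest located minimum at ωB97X-D/def2-TZVP//B3LYP-D3(BJ)/def2-SVP in the gas phase. For the two sides it comes to a reaction energy of -28.0 kcal/mol in electronic energy between the separate, relaxed molecules of the two sides at ωB97X-D/def2-TZVP//B3LYP-D3(BJ)/def2-SVP in the gas phase. And its shift: in electronic energy in the gas phase, the change from B3LYP-D3(BJ)/def2-SVP to ωB97X-D/def2-TZVP//B3LYP-D3(BJ)/def2-SVP moves the barrier, counted from the reactant at its lowest located minimum, by 0.1 kcal/mol, which counts as about the same.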